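Let us start at the board with the drawn step: `C[C:7]#[N+:5][S-:2].COC[C:6]#[N:1]>>COC[c:6]1[s:2][n:5][c:7](C)[n:1]1`. A methyl group sits on C7, which is triply bonded to N5, and N5, with its formal positive charge, carries S2, with its formal negative charge. In the other structure a methoxymethyl group sits on C6, which is triply bonded to N1. The step drawn here, read from left to right, is a 1,3-dipolar cycloaddition of a nitrile sulfide to a nitrile. Partner A is `C[C:7]#[N+:5][S-:2]`, which bears S2, N5 and C7, and partner B is `COC[C:6]#[N:1]`, which bears N1 and C6.

The structure on the right holds a five-membered ring. Two bonds form, C7-N1 and S2-C6, and the bonds C7-N5 and N1-C6 are triple bonds on the left. So we have four bonds to watch, and we ask the plain questions in turn.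

How long are the two new bonds at the saddle point? The optimised structure has lengths of 2.07 Å for C7-N1 and 2.59 Å for S2-C6 at the transition state. The path ends with C7-N1 at 1.38 Å at the product end of the path and S2-C6 at 1.74 Å. The charges are IAO charges and the bond orders are of Wiberg's kind, in the IAO basis, at B3LYP-D3(BJ)/def2-SVP.

How far has each new bond come? We read a C7-N1 bond order of 0.29 at the transition state and an S2-C6 bond order of 0.27. The two forming bonds have made 23% of their change in bond order on average, and C7-N1 and S2-C6 are about equally far along at the transition state. What of the two triple bonds on the left? The saddle point has a C7-N5 bond order of 2.24 at the transition state and an N1-C6 bond order of 2.58. The saddle point is early, and the path has a single stage.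

Which partner gives electrons? In the calculation, partner A has given up 0.08 e of charge at the transition state, and partner B has taken up 0.08 e of charge at the transition state. And the frontier orbitals? The gap from the HOMO of partner A to the LUMO of partner B at B3LYP-D3(BJ)/def2-SVP, 5.8 eV, is smaller than the gap from the HOMO of partner B to the LUMO of partner A at B3LYP-D3(BJ)/def2-SVP, 7.8 eV.

Now we turn to energies. What follows is free energy (low modes after Grimme, 1 M) at ωB97M-V/def2-TZVP on geometries from B3LYP-D3(BJ)/def2-SVP in the gas phase wherever nothing else is named, with each barrier counted from the complex of the two partners. What does it cost to bend each partner into shape? The electronic distortion energy of partner A at B3LYP-D3(BJ)/def2-SVP in the gas phase, 16.3 kcal/mol, is larger than that of partner B, 4.7 kcal/mol. What do the bent partners get back from each other? The calculation has an electronic interaction energy of -20.0 kcal/mol between the two distorted partners at the transition state at B3LYP-D3(BJ)/def2-SVP in the gas phase.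

How high is the climb? We arrive at a barrier in free energy (low modes after Grimme, 1 M) above the complex of the two partners at ωB97M-V/def2-TZVP//B3LYP-D3(BJ)/def2-SVP in the gas phase that comes to 15.3 kcal/mol. And where does the step end? It closes on a reaction energy in free energy (low modes after Grimme, 1 M) between the minima at the two ends of the path at ωB97M-V/def2-TZVP//B3LYP-D3(BJ)/def2-SVP in the gas phase that comes to -42.1 kcal/mol.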